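`N#CC[C:1](CC#N)=[S+:4][O-:5].c1coc([C:2]#[CH:3])n1>>N#CC[C:1]1(CC#N)[S:4][O:5][CH:3]=[C:2]1c1ncco1`

`N#CC[C:1](CC#N)=[S+:4][O-:5].FC(F)(F)[C:2]#[CH:3]>>N#CC[C:1]1(CC#N)[S:4][O:5][CH:3]=[C:2]1C(F)(F)F`

The two reactions shown share their class: either one, taken from left to right as drawn, is a 1,3-dipolar cycloaddition of a sulfine (a thiocarbonyl oxide) to an alkyne.

One group is swapped between the two structures: the oxazol-2-yl member carries an oxazol-2-yl group on C2, the trifluoromethyl member a trifluoromethyl group on the same atom. Left-hand side, both members: two separate molecules. One is the same sulfine in each, with C1 bearing two cyanomethyl groups and double-bonded to S4; S4 carries a formal plus charge and O5, bonded to S4, a formal minus charge. The other is a terminal alkyne, C2 triple-bonded to C3, with a hydrogen on C3. Right-hand side, both members: one neutral molecule with a ring of five atoms, running C1, S4, O5, C3, C2. Two new bonds close that ring: C1-C2 forms and O5-C3 forms. No bond breaks outright in the drawing. C1-S4 drops to a single bond. C2-C3 is triple on the left and double on the right. The changed group stands directly on C2, an atom whose bonds change, on both sides. On the left, C2 is an alkyne carbon; on the right, it is a ring carbon bonded to C1 and double-bonded to C3. The oxazol-2-yl group is attached through the ring carbon between its own oxygen and nitrogen, the trifluoromethyl group through its carbon.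

Two reaction energies within 1.0 kcal/mol of each other are too close to call; otherwise the more negative one is named as the lower; one definition serves both members: right-hand side less left-hand side, taken between the separate, relaxed molecules of the two sides; at neither level is a structure relaxed again: reactants and products stand as optimised at B3LYP-D3(BJ)/def2-SVP; only the level changes; the reaction energies stay electronic and in the gas phase.

The oxazol-2-yl member's reaction energy at B3LYP/def2-SVP amounts to -63.6 kcal/mol, the trifluoromethyl member's to -63.4 kcal/mol: too close to call, the difference being 0.2 kcal/mol.

The reaction energies at B3LYP-D3(BJ)/def2-SVP are -73.6 kcal/mol (the oxazol-2-yl member) and -72.5 kcal/mol (the trifluoromethyl member): the oxazol-2-yl member is lower in reaction energy by 1.1 kcal/mol.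

The difference, the trifluoromethyl member's reaction energy less the oxazol-2-yl member's, is what a formal exchange would cost or give: the trifluoromethyl member's reaction forwards together with the oxazol-2-yl member's backwards.

As the level changes, the oxazol-2-yl member's reaction energy shifts by -10.0 kcal/mol, the trifluoromethyl member's by -9.1 kcal/mol; the difference between the two changes by 0.9 kcal/mol, from +0.2 kcal/mol to +1.1 kcal/mol.

Within the class (566 counted pairs from 461 reactions), this change of level shifts a reaction energy by 8.4 kcal/mol and the difference within a pair by 0.7 kcal/mol, median sizes; in eight pairs out of ten the difference changes by at most 1.3 kcal/mol; of 429 pairs with a lower member at B3LYP/def2-SVP, that member is still the lower at B3LYP-D3(BJ)/def2-SVP in 390, the other one in 1, and the call is too close in 38; this pair was itself counted.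

Looking ahead to the next pair of this class, no correction is applied: the difference at B3LYP/def2-SVP is taken over at B3LYP-D3(BJ)/def2-SVP, and eight times out of ten that misses by 1.3 kcal/mol or less; the ranking is kept in 390 of 429 ranked pairs; one reaction energy alone shifts by 8.4 kcal/mol in the median, at least double the 0.7 kcal/mol of a difference; what is measured is the change of level, not the error of either level.

This pair's own difference changes by 0.9 kcal/mol between the two settings, within the rule's 1.3 kcal/mol; and a ranking is possible at B3LYP-D3(BJ)/def2-SVP (the oxazol-2-yl member lower) but not at B3LYP/def2-SVP.

How often such an estimate holds was counted on some computed cases of the class; for further cases it may hold less often.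

The def2-SVP basis is too small for the bonds of oxidised sulfur. With the geometries unchanged, a better level, ωB97M-V/def2-TZVP, gives reaction energies of -61.5 kcal/mol for the oxazol-2-yl member and -59.6 kcal/mol for the trifluoromethyl member.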